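How close did a forecast made from the structures alone come on this step?

Let us begin with what the forecaster could see: the structures, the bonds that change, the level and the medium. It could see no number of the calculation. The reaction stood before it as drawn here: `COC(=O)C[NH2+:5][BH3-:8].C[C:1](c1ncco1)=[O:6]>>COC(=O)C[NH:5][BH2:8].C[C@@H:1](c1ncco1)[OH:6]`. As drawn, from left to right, this step is a transfer of two hydrogens from an amine borane to a carbonyl group. Partner A is `[BH3-:8][NH2+:5]CC(=O)OC`, which bears N5, H5, B8 and H8, and partner B is `C[C:1](=[O:6])c1ncco1`, which bears C1 and O6.

Read the drawing slowly. In partner A, B8 is bonded to N5, with H8 on B8 and H5 on N5. N5 also carries a methylene group that ends in a methyl ester. Partner B has a five-membered ring holding one nitrogen and one oxygen. C1 carries that ring and a methyl group, and it is double-bonded to O6. From left to right, H5-O6 and H8-C1 form, H5-N5 and B8-H8 break, and C1-O6 drops to a single bond.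

The forecaster reasoned that H8 would go to C1 as a hydride and H5 would go to O6 as a proton, both delivered at once. It thought the ring on C1 would make that carbon more electrophilic and should lower the barrier. The forecaster expected the ester-bearing methylene to make H5 more acidic. The forecaster guessed a barrier from all this. It pictured the hydride shift as the leading event, with the proton following. The forecaster reasoned that H8-C1 should be partly made at the transition state. It expected H5-N5 to be stretched only modestly, with the proton still largely on N5. The forecaster concluded that both partial bonds should sit near the midpoint of their changes, so that the transition state would be central.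

Now for the geometry in the calculation. The path starts with H5-N5 measuring 1.03 Å at the reactant end of the path and B8-H8 measuring 1.23 Å. At the saddle point the optimised structure has H5-N5 measuring 1.18 Å at the transition state. The forecast of 1.18 Å for H5-N5 was exactly right, which counts as a hit. On the carbon side the same structure shows H8-C1 measuring 1.39 Å. The forecast of 1.45 Å for H8-C1 was 0.06 Å too long, which counts as a hit. The remaining two bonds stand at H5-O6 measuring 1.31 Å and B8-H8 measuring 1.38 Å. The far end of the path has H5-O6 measuring 0.97 Å at the product end of the path and H8-C1 measuring 1.11 Å.

Next comes the height of the path. Here energies are given in electronic energy at B3LYP-D3(BJ)/def2-TZVP//B3LYP-D3(BJ)/def2-SVP in the gas phase and a barrier is counted from the complex of the two partners, unless something else is named. Turning to the frontier orbitals, the gap from the HOMO of partner B to the LUMO of partner A at B3LYP-D3(BJ)/def2-SVP, 6.6 eV, is larger than the gap from the HOMO of partner A to the LUMO of partner B at B3LYP-D3(BJ)/def2-SVP, 5.4 eV. Overall the step has a reaction energy of -11.2 kcal/mol at B3LYP-D3(BJ)/def2-TZVP//B3LYP-D3(BJ)/def2-SVP in the gas phase, in electronic energy, between the minima at the two ends of the path. The energy of the saddle point divides into distortion and interaction: the 25.4 kcal/mol of electronic energy to distort partner A, the 16.4 kcal/mol of electronic energy to distort partner B and the electronic interaction energy of -39.3 kcal/mol between them add up to the barrier of 2.5 kcal/mol in electronic energy above the separated molecules at B3LYP-D3(BJ)/def2-SVP in the gas phase. For the step itself, the calculation gives a 17.6 kcal/mol barrier at B3LYP-D3(BJ)/def2-TZVP//B3LYP-D3(BJ)/def2-SVP in the gas phase, in electronic energy, above the complex of the two partners. The blind forecast of 24.0 kcal/mol for the barrier in electronic energy above the complex of the two partners at B3LYP-D3(BJ)/def2-TZVP//B3LYP-D3(BJ)/def2-SVP in the gas phase was 6.4 kcal/mol too high.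

The look of the transition state remains. Here the bond orders are of Wiberg's kind, in the IAO basis and the charges are IAO charges, at B3LYP-D3(BJ)/def2-SVP. On the hydride side, H8-C1 has covered 46% of the way to its product bond order at the transition state, and B8-H8 has covered 49% of the way to its product bond order. B8-H8 and H8-C1 are about equally far along at the transition state. On the proton side, H5-O6 has covered 38% of the way to its product bond order at the transition state, and H5-N5 has covered 36% of the way to its product bond order. Across the whole step, the four forming and breaking bonds have made 42% of their change in bond order on average, with a synchronicity of 0.91 at the transition state. The blind forecast that the transition state would be central holds: this is a central transition state.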